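Which bonds change in the step `N[C:9](=O)[O:4]O.C[CH:6]=[CH2:5]>>C[C@H:6]([O:4]O)[CH2:5][C:9](N)=O`, and what margin belongs to its barrier? As drawn, the carbonyl carbon C9 bears an amino group and a carbonyl oxygen besides O4, and O4 carries a hydroxyl oxygen. The partner is propene: C6 bears a methyl group and one hydrogen, and C5 is the methylene end of the double bond. The class of this step gathers steps that start from two molecules, drawn from a public data set and recomputed at one level, in each of which, as here, a carbon-carbon bond forms, a carbon-oxygen bond forms, a carbon-oxygen bond breaks and a carbon-carbon double bond becomes a single bond. Of a structure only the changing bonds, and which of them have an atom in common, decide on membership; 10 non-hydrogen atoms is the largest member's size. In this step the new carbon-carbon bond is C5-C9, which joins the methylene end of propene to the carbonyl carbon. The new carbon-oxygen bond is C6-O4, on the alkene carbon that bears the methyl group. The carbon-oxygen bond that breaks is C9-O4, between the carbonyl carbon and the peroxy oxygen. C6-C5, the double bond of propene, drops to a single bond. At the saddle point the reacting atoms C5, C6, O4 and C9 make up a ring of four atoms. The two molecules end as one: C6 now bears a hydroperoxy group through O4, and it is drawn as a stereocentre of one configuration, while C5 is a methylene link to C9, now an amide carbon. Measured from the separated molecules, the two barriers share one level, B3LYP-D3(BJ)/def2-SVP, which also gave geometries and harmonic frequencies; each gas counts as ideal, 1 atm, 298.15 K; in this class two molecules meet at the saddle point. A Gibbs free energy of activation adds to the electronic barrier the changes in zero-point energy, thermal enthalpy and, times minus the temperature, entropy. +13.0 kcal/mol: that is the correction of this step, whose barrier is 49.0 kcal/mol in electronic energy and 62.0 kcal/mol in free energy. Two molecules become one unit at the saddle point, so free motion turns into vibration: the entropy term alone comes to +13.2 kcal/mol. 170 steps counted for the class: a median correction of +12.6 kcal/mol, four in five between +9.8 kcal/mol and +14.2 kcal/mol; this step's correction lies inside that range. For a further step of the class: its electronic barrier plus 12.6 kcal/mol, margin 2.8 kcal/mol: enough in at least four of five counted steps. Here: 49.0 kcal/mol plus 12.6 kcal/mol makes 61.6 kcal/mol, against 62.0 kcal/mol computed: 0.4 kcal/mol apart, inside the margin.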